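`O=[C:6]1[CH2:8][C:1](c2cccc(Cl)c2)=[C:7](C(F)(F)F)[CH2:9][O:4]1`

C8-C6 and C9-O4 are the two bonds that break here, and no new bond forms between atoms that start out unbonded. In the same step, four bonds already present change order: C8-C1 rises to a double bond, C7-C9 rises to a double bond, O4-C6 rises to a double bond, and C1-C7 drops to a single bond. The whole change as drawn: `O=[C:6]1[CH2:8][C:1](c2cccc(Cl)c2)=[C:7](C(F)(F)F)[CH2:9][O:4]1>>O=[C:6]=[O:4].FC(F)(F)[C:7]([C:1](c1cccc(Cl)c1)=[CH2:8])=[CH2:9]`.

Now the starting molecule, `O=[C:6]1[CH2:8][C:1](c2cccc(Cl)c2)=[C:7](C(F)(F)F)[CH2:9][O:4]1`. It is a cyclic ester with a six-atom ring, one ring atom being oxygen. Going round the ring: C6 is the carbonyl carbon, carrying its exocyclic oxygen and bonded to the ring oxygen O4 and to the methylene carbon C8. C8 is bonded to C1, which bears a meta-chlorophenyl group. C1 is joined by the drawn ring double bond to C7, which bears a trifluoromethyl group. C7 is bonded to the second methylene carbon, C9, and C9 is bonded to O4.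

One molecule goes in and two come out. Carbon dioxide, `O=[C:6]=[O:4]`, is made of C6, its carbonyl oxygen and O4. The other product is the diene `[CH2:8]=[C:1]([C:7](=[CH2:9])C(F)(F)F)c1cccc(Cl)c1`, with the four-carbon chain C8, C1, C7, C9. C8 and C9 are its two unsubstituted methylene ends, and C1 and C7 are its two inner carbons. The meta-chlorophenyl group stays on C1 and the trifluoromethyl group stays on C7, so these two groups sit on neighbouring carbons in the reactant and in the diene alike. Neither group has a bond that changes, and the chlorine stays on its aryl ring.

38 reactions that we have computed ourselves make up a card of this reaction's class: each, as drawn, a retro-hetero-Diels-Alder loss of carbon dioxide from a 3,6-dihydro-2-pyranone to a diene, each with a path that joins its two ends; all of them start from a 3,6-dihydro-2-pyranone with groups at positions 4 and 5, and have an aryl or hetaryl group as their varied group; this reaction, of which the same holds, is not among them. A barrier counts from the minimum at the reactant end of the path; all energies are electronic, at ωB97M-V/def2-TZVP//B3LYP-D3(BJ)/def2-SVP in the gas phase. The card's median barrier, 44.5 kcal/mol, serves as the estimate for this reaction; eight of ten of the card's barriers lie between 43.0 kcal/mol and 48.5 kcal/mol. Tried on its own members, each left out in turn, the median of the others misses the calculated barrier by 1.7 kcal/mol on the mean; 71% of these estimates lie within two kcal/mol. For this reaction the calculation gives a barrier of 43.8 kcal/mol. Against the card's middle eight tenths this barrier lies inside the span. At 0.7 kcal/mol too high, the estimate's miss is smaller than the card's mean error of 1.7 kcal/mol. At the saddle point, C8-C6: between 1.70 Å and 1.78 Å in eight of ten of the card's reactions, 1.75 Å in their median, which is the estimate, 1.76 Å in the calculation, 0.01 Å apart; C9-O4: between 2.17 Å and 2.25 Å in eight of ten of the card's reactions, 2.22 Å in their median, which is the estimate, 2.19 Å in the calculation, 0.03 Å apart. Judged by how far the bond changes have come, the transition state is central.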